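Student: What happens in this step, `COC[N+:4]([BH3-:8])=[CH2:6]>>COC[N:4]([BH2:8])[CH3:6]`?

Tutor: At the saddle point, how far has H8 travelled on its way from B8 to C6? Let us start with the drawing and read the left side. N4 carries a formal plus charge and is joined to B8, to the methoxymethyl group and, by a double bond, to C6, a methylene end. B8 carries a formal minus charge and holds H8 and two further hydrogens. Now read the right side. N4 and B8 carry no formal charge, B8 holds two hydrogens, and C6 has become a methyl carbon. So H8-C6 forms, B8-H8 breaks, and C6-N4 drops to a single bond. The step drawn here, read from left to right, is a hydride shift from boron to carbon in the Lewis adduct of a borane and an imine. The step starts from the Lewis adduct of the borane and the imine, and the B-N bond stays; the saddle point and the path are computed here for that adduct alone, in the gas phase.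

Three questions stay open. What does the saddle point look like, how do the charges stand there, and how high is it? Begin with the geometry. The optimised saddle point has 2.07 Å for H8-C6 and 1.25 Å for B8-H8 at the transition state. For comparison, the reactant end has B8-H8 at 1.22 Å at the reactant end of the path, and the opposite end has H8-C6 at 1.10 Å at the product end of the path.

Distances alone give no share of the journey, so we turn to the bonding. The bond orders are of Wiberg's kind, in the IAO basis and the charges are IAO charges, at B3LYP-D3(BJ)/def2-SVP. The saddle point has an H8-C6 bond order of 0.07 at the transition state and a B8-H8 bond order of 0.84. What of the two bonds at N4? The same structure has a C6-N4 bond order of 1.57 and a B8-N4 bond order of 0.66. How far has each reacting bond come? H8-C6 has covered 7% of the way to its product bond order, and B8-H8 has covered 14% of the way to its product bond order. The two forming and breaking bonds have made 11% of their change in bond order on average. Where does that place the structure between the two ends? The saddle point is early, and along the path the bonds change in one stage.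

Which motion carries the system across the saddle point? The structure has a single imaginary frequency of 389i cm-1, and of the stretching of the two forming and breaking bonds in the imaginary mode, H8-C6 makes up 99%.

What charge does the hydrogen in transit carry? Its atom appears as H8 with a charge of -0.03 e at the reactant end of the path and H8 with a charge of -0.01 e at the transition state. On the side it leaves stand B8 with a charge of -0.36 e at the reactant end of the path and B8 with a charge of -0.28 e at the transition state. On the side it approaches stand C6 with a charge of -0.08 e at the reactant end of the path and C6 with a charge of 0.02 e at the transition state.

How high is the climb, and where does the step end? Unless something else is named, barriers are counted from the reactant at its lowest located minimum and given in electronic energy, in the gas phase, at ωB97M-V/def2-TZVP//B3LYP-D3(BJ)/def2-SVP. The calculation gives a 28.3 kcal/mol barrier at ωB97M-V/def2-TZVP//B3LYP-D3(BJ)/def2-SVP in the gas phase, in electronic energy, above the reactant at its lowest located minimum. The step ends with a reaction energy of -32.0 kcal/mol at ωB97M-V/def2-TZVP//B3LYP-D3(BJ)/def2-SVP in the gas phase, in electronic energy, between the reactant and the product, each at its lowest located minimum.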